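Which bonds are made and lost on going from left to right in `COC(=O)[C:9]([C:6](CC#N)=[CH2:7])=[N+:4]=[N-:2]>>COC(=O)[C:9]1=[C:6](CC#N)[CH2:7][N:2]=[N:4]1`, and what does the step come to between its two sides?

As drawn, from left to right, this step is a 1,5-electrocyclisation of a vinyldiazo compound to a 3H-pyrazole.

The new bond is C7-N2, which joins the methylene end of the molecule to the terminal nitrogen of the diazo group and closes the ring. C7-C6 drops to a single bond, and C6-C9 rises to a double bond. The carbon-nitrogen double bond drawn in the diazo group becomes a carbon-nitrogen single bond in the ring. On the left stands one open-chain molecule, a methyl ester. Its C9 carries the ester group and the diazo group, in which the inner nitrogen N4 bears the formal positive charge and the terminal nitrogen N2 the formal negative charge. C6 carries a cyanomethyl group, and C7 is a methylene end with two hydrogens. On the right stands one neutral cyclic molecule, drawn with zero formal charge on every atom. Its ring has five atoms, in the order C9, C6, C7, N2, N4. C7 is the one ring atom that bears hydrogens.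

Everything here is at B3LYP-D3(BJ)/def2-SVP in the gas phase, the geometries and harmonic frequencies too; the two reaction energies told here are taken between the reactant and the product, each at its lowest located minimum, as the product side's energy less the reactant side's; in this class one molecule becomes another; each species counts as an ideal gas at 1 atm, 298.15 K. In electronic energy the reaction energy is -2.2 kcal/mol, in free energy -0.7 kcal/mol: this step's correction comes to +1.5 kcal/mol. The entropy term alone comes to +1.4 kcal/mol: as many molecules leave as entered, and what changes is mostly vibration; the remaining +0.1 kcal/mol of the correction comes from zero-point energy and thermal enthalpy. Over all 14,077 computed steps in which one molecule becomes another, whatever their class, none larger than 26 non-hydrogen atoms, around a median of 0.0 kcal/mol, four in five of the corrections lie from -1.7 kcal/mol to +2.8 kcal/mol; a step of an unknown class can go by its electronic reaction energy alone, give or take 2.8 kcal/mol. Set apart as this class, 97 counted steps show a median correction of +1.8 kcal/mol, with +1.0 kcal/mol to +2.4 kcal/mol for four in five; this step lies inside that range. The class's rule gives a further step's reaction energy in free energy as its electronic reaction energy plus 1.8 kcal/mol, give or take 0.8 kcal/mol, as far as that range reaches from the median; it is the correction's spread that the margin measures: how accurate the reaction energy is at this level is another matter. Here the rule by the count of molecules leaves -2.2 kcal/mol as it stands, and the calculation gives -0.7 kcal/mol: a gap of 1.5 kcal/mol, inside that rule's margin of 2.8 kcal/mol. With the class known, -2.2 kcal/mol plus 1.8 kcal/mol comes to -0.4 kcal/mol, which leaves 0.3 kcal/mol to the computed -0.7 kcal/mol, inside the class's margin of 0.8 kcal/mol; here the class's rule comes nearer.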